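`CC(C)[C@@:6](C)([CH3:3])[N+:9](C)(C)[O-:1]`

Take the three bonds H3-O1, H3-C3 and C6-N9 in this reaction: `CC(C)[C@@:6](C)([CH3:3])[N+:9](C)(C)[O-:1]>>CC(C)[C:6](C)=[CH2:3].C[N:9](C)[OH:1]`. The step drawn here, read from left to right, is a Cope elimination. What is the reactant? It is the amine oxide `CC(C)[C:6](C)([CH3:3])[N+:9](C)(C)[O-:1]`: N9 carries a formal positive charge, O1 a formal negative charge, and N9 is bonded to O1, to two methyl groups and to C6. What sits on C6? Besides N9, it bears C3, another methyl group and an isopropyl group. C3 is itself a methyl carbon, and H3 is one of its three hydrogens. Which bonds change? H3 leaves C3 and passes to O1: H3-C3 breaks and the new bond H3-O1 forms. C6-N9 breaks too, and the reactant parts into two molecules. C3-C6 rises to a double bond, which gives you the alkene `[CH2:3]=[C:6](C)C(C)C`, with C3 as its methylene end. The other product is the neutral hydroxylamine `C[N:9](C)[OH:1]`, in which O1 bears the former H3. Barriers are heights above the reactant at its lowest located minimum; no structure was relaxed in a solvent model: each such model acts on the gas-phase geometries as they are; barriers are told in electronic energy, at B3LYP-D3(BJ)/def2-SVP. In the gas phase this step's barrier is 14.2 kcal/mol; in a conductor-like polarizable continuum model of acetonitrile it is 17.7 kcal/mol: the change of medium shifts the barrier by +3.5 kcal/mol. Looking at all 73 counted steps of this class, the median of the shifts is +4.5 kcal/mol, and +2.5 kcal/mol to +5.5 kcal/mol is the span of eight in ten; this step is one of the counted; it lies within that span. With a further step of the class in view, the class's rule gives that step's barrier in the conductor-like model of acetonitrile as the one in the gas phase plus 4.5 kcal/mol; the margin that goes with the estimate is 2.0 kcal/mol (so far does the span reach from its median); the margin speaks of the shift alone and leaves open whether the continuum model is right. Taking this step as the case, 14.2 kcal/mol plus 4.5 kcal/mol is 18.7 kcal/mol; computed in the conductor-like model of acetonitrile, the barrier is 17.7 kcal/mol, a distance of 1.0 kcal/mol, inside the margin; had nothing been added, 3.5 kcal/mol would lie between the two. With the geometries unchanged, a better level, ωB97M-V/def2-TZVP, gives this step a gas-phase barrier of 23.4 kcal/mol.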